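Let us start with what stands on the board. The reactant is `C[C@H]1C[C@]2(CO2)C1`, with labels `C[C@@H]1C[C@:8]2([O:6][CH2:4]2)[CH2:9]1`. C8 is a spiro carbon: it belongs to a carbocycle and to an epoxide made of C8, O6 and C4. C4 is a plain methylene group, bonded to O6 and C8. C9 is a methylene group of the carbocycle, next to C8. The methyl group sits on the ring carbon across from C8, away from the reacting atoms. The product is `C[C@@H]1C[C-:8]=[O+:6][CH2:4][CH2:9]1`, a six-membered ring that contains O6, with a formal negative charge drawn on C8 and a formal positive charge on O6.

Now the bonds. C9-C4 forms. C9-C8 breaks, and C8-C4 breaks as well. C8-O6 rises to a double bond as drawn. The reacting carbons C4, C8 and C9 form a ring of three atoms at the transition state.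

What would one expect from the drawings alone? The forecaster reasoned that the product carries a divalent carbon helped only a little by the neighbouring oxygen (a mistake, since an oxygen lone pair strongly stabilises such a carbon), and that a carbon-carbon bond is lost overall. Again wrongly discounting the lone-pair donation from that oxygen, it reasoned that neither the methyl group nor any other neighbour would stabilise the developing centres, so it expected a very large barrier. The forecaster thought that the energy would go on climbing toward the product end, so the transition state should be late. On sequence, the forecaster argued that C4 would have to reach C9 while the epoxide opens, so that C9-C4 should change before C9-C8. The forecaster pictured a path in two stages through one transition state, with bond formation and epoxide opening expected in the opening stage and scission of the ring bond in the closing one.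

We need conventions before we walk the path. For the energies, the level is B3LYP-D3(BJ)/def2-SVP in the gas phase and the energies are given in electronic energy, unless something else is named; a barrier is counted from the minimum at the reactant end of the path. For the bonds, by bond order is meant the Wiberg bond order in the IAO basis, by charge the IAO charge.

We go to the middle of the stretch and look at the triangle of C4, C8 and C9, all three edges at once: 50% into the stretch of the path in which the bonds change, the electronic energy at B3LYP-D3(BJ)/def2-SVP in the gas phase stands at 93.3 kcal/mol above the minimum at the reactant end of the path; C9-C4 is 1.95 Å long (bond order 0.42), C9-C8 is 1.84 Å long (0.55), C8-C4 is 1.77 Å long (0.53). Where does the saddle point stand? In the calculation, the transition state comes at 55% of the stretch of the path in which the bonds change. The blind forecast that the transition state would be late does not hold: judged by how far the bond changes have come, the transition state is central.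

How high is it there? The computed path has a barrier in electronic energy above the minimum at the reactant end of the path at B3LYP-D3(BJ)/def2-SVP in the gas phase that comes to 93.8 kcal/mol. A single-point energy on the same geometry yields a barrier in electronic energy above the minimum at the reactant end of the path at ωB97M-V/def2-TZVP//B3LYP-D3(BJ)/def2-SVP in the gas phase that comes to 90.2 kcal/mol. Against that height, the blind forecast of 65.0 kcal/mol for the barrier in electronic energy above the minimum at the reactant end of the path at B3LYP-D3(BJ)/def2-SVP in the gas phase lies 28.8 kcal/mol under the calculated value.

Next, the two bonds at C9. At the saddle point, C9-C8 and C9-C4 are about equally far along at the transition state. Along the path, C9-C4 is half changed at 57% of the stretch of the path in which the bonds change, and C9-C8 is half changed at 54% of that stretch. As for the sequence, the blind forecast that C9-C4 would change before C9-C8 along the path stays open: the calculation does not settle it. The forecast that the path would run in two stages does not hold: the path runs in one stage.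

What remains is the product end of the stretch. There we look at the same three edges again, and at the energy that the six-membered ring still carries: 97% into the stretch of the path in which the bonds change, the electronic energy at B3LYP-D3(BJ)/def2-SVP in the gas phase stands at 69.7 kcal/mol above the minimum at the reactant end of the path; C9-C4 is 1.64 Å long (bond order 0.95), C9-C8 is 2.23 Å long (0.06), C8-C4 is 2.02 Å long (0.13).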